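`CC(=O)[C@@H]1[C@@H](C(F)(F)F)[C@H:5]2[C:9](=O)[O:7][C@@H:6]1[CH:3]=[CH:8]2`

C5 and C6 are the two bridgehead carbons of the bicyclic lactone. C5 bears the lactone carbonyl carbon C9 and stands next to the ring carbon that carries the trifluoromethyl group. C6 bears the ring oxygen O7 and stands next to the ring carbon that carries the acetyl group. The third link between the bridgeheads is the alkene, with C3 on C6 and C8 on C5. The reaction as drawn is `CC(=O)[C@@H]1[C@@H](C(F)(F)F)[C@H:5]2[C:9](=O)[O:7][C@@H:6]1[CH:3]=[CH:8]2>>O=[C:9]=[O:7].CC(=O)[C@@H]1[C@@H](C(F)(F)F)[CH:5]=[CH:8][CH:3]=[CH:6]1`. The bonds C5-C9 and C6-O7 break, and O7-C9 rises to a double bond as the bridge leaves as carbon dioxide. In the ring, C5-C8 and C3-C6 rise to double bonds, and C8-C3 drops to a single bond. The step drawn here, read from left to right, is a retro-Diels-Alder loss of carbon dioxide from the bicyclic adduct of a 2-pyrone and an alkene.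

The forecaster judged the loss of the bridge an accessible thermal process because the products would be a very stable gas and a conjugated diene. It thought the acetyl and trifluoromethyl groups too remote from the breaking bonds to alter the barrier much. It reasoned that the trifluoromethyl group should still nudge the barrier up through positive character developing at C5. For the reaction energy, the forecaster expected a clearly downhill step. It reasoned that the two carbon-oxygen double bonds of carbon dioxide would supply the main driving force. The conjugated diene and the opening of the bicycle should add to it. Losing two sigma bonds should offset part of that gain.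

The next question is how high the saddle point lies above the reactant. Barriers are counted from the reactant at its lowest located minimum; unless something else is named they are given in electronic energy, in the gas phase, at ωB97M-V/def2-TZVP//B3LYP-D3(BJ)/def2-SVP. The calculation gives a 39.3 kcal/mol barrier in electronic energy above the reactant at its lowest located minimum at ωB97M-V/def2-TZVP//B3LYP-D3(BJ)/def2-SVP in the gas phase. The blind forecast of 32.0 kcal/mol for the barrier in electronic energy above the reactant at its lowest located minimum at ωB97M-V/def2-TZVP//B3LYP-D3(BJ)/def2-SVP in the gas phase lies 7.3 kcal/mol under the calculated value.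

The count can also start from the minimum at the reactant end of the path. From there the step has a 39.3 kcal/mol barrier in electronic energy above the minimum at the reactant end of the path at ωB97M-V/def2-TZVP//B3LYP-D3(BJ)/def2-SVP in the gas phase.

The same geometries can then be taken to other levels. The barrier in electronic energy above the reactant at its lowest located minimum in the gas phase, always with the saddle point and the minima on both sides as optimised at B3LYP-D3(BJ)/def2-SVP, comes to 32.0 kcal/mol at B3LYP-D3(BJ)/def2-SVP, 31.2 kcal/mol at B3LYP-D3(BJ)/6-31G(d), 37.3 kcal/mol at PBE0-D3(BJ)/def2-SVP, 36.7 kcal/mol at ωB97X-D/6-311+G(d,p) and 39.3 kcal/mol at ωB97M-V/def2-TZVP. Against the level of the geometries themselves, going from B3LYP-D3(BJ)/def2-SVP to B3LYP-D3(BJ)/6-31G(d)//B3LYP-D3(BJ)/def2-SVP, in electronic energy in the gas phase, moves the barrier, counted from the reactant at its lowest located minimum, by 0.8 kcal/mol, which counts as about the same. Next, going from B3LYP-D3(BJ)/def2-SVP to PBE0-D3(BJ)/def2-SVP//B3LYP-D3(BJ)/def2-SVP, in electronic energy in the gas phase, raises the barrier, counted from the reactant at its lowest located minimum, by 5.3 kcal/mol. In the same comparison, going from B3LYP-D3(BJ)/def2-SVP to ωB97X-D/6-311+G(d,p)//B3LYP-D3(BJ)/def2-SVP, in electronic energy in the gas phase, raises the barrier, counted from the reactant at its lowest located minimum, by 4.7 kcal/mol.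

What remains is where the step leads. The path ends with a reaction energy in electronic energy between the minima at the two ends of the path at ωB97M-V/def2-TZVP//B3LYP-D3(BJ)/def2-SVP in the gas phase that comes to -6.8 kcal/mol. The calculation adds a reaction energy in electronic energy between the minima at the two ends of the path at B3LYP-D3(BJ)/def2-SVP in the gas phase that comes to -10.0 kcal/mol. It also yields a reaction energy in electronic energy between the separate, relaxed molecules of the two sides at ωB97M-V/def2-TZVP//B3LYP-D3(BJ)/def2-SVP in the gas phase that comes to -3.3 kcal/mol. The blind forecast of -16.0 kcal/mol for the reaction energy in electronic energy between the separate, relaxed molecules of the two sides at ωB97M-V/def2-TZVP//B3LYP-D3(BJ)/def2-SVP in the gas phase lies 12.7 kcal/mol under the calculated value.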